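`COC(=O)[C:6]1=[C:3](C(OC)OC)[N:1](C)[C:9](=[O:2])[C:8]1=[O:7]>>COC(=O)[C:6](/[C:3](C(OC)OC)=[N:1]/C)=[C:8]=[O:7].[C-:9]#[O+:2]`

`COC(=O)[C:6]1=[C:3](C(F)(F)F)[N:1](C)[C:9](=[O:2])[C:8]1=O>>COC(=O)[C:6](/[C:3](C(F)(F)F)=[N:1]/C)=[C:8]=O.[C-:9]#[O+:2]`

Taken from left to right as drawn, the one reaction is a loss of carbon monoxide from a pyrrole-2,3-dione to an imidoylketene and so is the other.

The single change between the two structures is the group on C3: the dimethoxymethyl member carries a dimethoxymethyl group there, the trifluoromethyl member a trifluoromethyl group. On the left-hand side of each reaction stands one molecule with a five-membered ring. Its ring atoms are N1, C3, C6, C8 and C9. On the right-hand side stand two molecules: carbon monoxide, made up of C9 and O2, and an open-chain imidoylketene that holds N1, C3, C6 and C8. In both members, two ring bonds are gone on the right-hand side: N1-C9 and C9-C8. The right-hand side joins no pair of atoms that is unbonded on the left-hand side; its new bonds are added bonds between atoms already joined. N1-C3 rises to a double bond, and C8-C6 rises to a double bond. C6-C3 drops to a single bond. C9-O2, a double bond in the ring, is a triple bond in carbon monoxide. The changed group sits on C3, an atom whose bonds change, as N1-C3 and C6-C3 both end there. C3 belongs to neither of the two bonds that break: its neighbour N1 is one end of N1-C9, and its neighbour C6 is bonded to C8, one end of C9-C8. On the right-hand side the group stands on C3 between the double bond to N1 and the single bond to C6.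

Reactants and products keep their gas-phase structures, and the solvent model is applied to these in a single-point calculation; only the medium changes; the reaction energies stay electronic and at B3LYP-D3(BJ)/def2-SVP; lower means further towards the negative; at 1.0 kcal/mol or less apart, two reaction energies are too close to call; right-hand side less left-hand side, taken between the separate, relaxed molecules of the two sides: that is either member's reaction energy.

In the gas phase, 43.2 kcal/mol is computed as the reaction energy of the dimethoxymethyl member, 35.2 kcal/mol as that of the trifluoromethyl member; the difference comes to 8.0 kcal/mol, and the lower value belongs to the trifluoromethyl member.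

In a conductor-like polarizable continuum model of toluene the dimethoxymethyl member shows a reaction energy of 45.4 kcal/mol, the trifluoromethyl member one of 37.2 kcal/mol; the difference comes to 8.2 kcal/mol, and the lower value belongs to the trifluoromethyl member.

On paper, the trifluoromethyl member's reaction forwards and the dimethoxymethyl member's backwards add up to an exchange, whose energy is the trifluoromethyl member's reaction energy less the dimethoxymethyl member's.

On going from the gas phase to the conductor-like model of toluene the reaction energy of the dimethoxymethyl member shifts by +2.2 kcal/mol, the one of the trifluoromethyl member by +2.0 kcal/mol; the difference reads -8.0 kcal/mol in the gas phase and -8.2 kcal/mol in the conductor-like model of toluene and so changes by 0.2 kcal/mol.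

The count for this class covers 202 pairs built from 139 reactions: this change of medium shifts a reaction energy by 2.3 kcal/mol and the difference within a pair by 0.4 kcal/mol, median sizes; in eight pairs out of ten the difference changes by at most 0.8 kcal/mol; of 150 pairs with a lower member in the gas phase, that member is still the lower in the conductor-like model of toluene in 139, the other one in none, and the call is too close in 11; this pair is part of that count.

Given a further pair from this class, take the difference in the conductor-like model of toluene to be its value in the gas phase: within 0.8 kcal/mol of that value eight times out of ten; the lower member stays the lower in 139 of 150 pairs that can be ranked; one reaction energy alone shifts by 2.3 kcal/mol in the median, at least double the 0.4 kcal/mol of a difference; the 0.8 kcal/mol reflects how the differences scatter, not how accurate the continuum model is.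

For this pair the rule is off by 0.2 kcal/mol, a miss within the 0.8 kcal/mol that covers eight pairs in ten; and the trifluoromethyl member keeps the lower reaction energy from the gas phase to the conductor-like model of toluene.

How often such an estimate holds was counted on some computed cases of the class; for further cases it may hold less often.

B3LYP-D3(BJ)/def2-SVP puts the gas-phase reaction energies too high: on the same geometries ωB97M-V/def2-TZVP gives +32.4 kcal/mol for the dimethoxymethyl member and +24.4 kcal/mol for the trifluoromethyl member.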